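`[N-:8]=[N+:3]=[O:2].CCOC(=O)/[CH:4]=[CH:9]/C`

The bonds to make are O2-C9 and N8-C4, in `[N-:8]=[N+:3]=[O:2].CCOC(=O)/[CH:4]=[CH:9]/C>>CCOC(=O)[C@@H:4]1[N:8]=[N:3][O:2][C@H:9]1C`; the bonds to break down are the double bonds O2-N3 and C9-C4, each of which drops to a single bond.

What kind of step is this? As drawn, from left to right, this step is a 1,3-dipolar cycloaddition of nitrous oxide to an alkene.

What does each molecule bring? Nitrous oxide is an open chain of three atoms, N8, N3 and O2, drawn with a formal negative charge on N8 and a formal positive charge on N3. Its two end atoms, N8 and O2, are the ones that take new bonds. The alkene is drawn trans across C4 and C9. C4 bears an ethyl ester group and one hydrogen; C9 bears a methyl group and one hydrogen.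

What is new in the product? A five-membered ring of C4, N8, N3, O2 and C9. C4 now bears N8 beside its ester group, C9 bears O2 beside its methyl group, and both carbons are stereocentres as drawn.

Gas phase, electronic energies, barriers from the separated molecules; the geometries come from B3LYP-D3(BJ)/def2-SVP. At M06-2X/def2-TZVP this step's barrier is 30.8 kcal/mol, at ωB97M-V/def2-TZVP 27.8 kcal/mol: a move by -3.0 kcal/mol. Computed alike, 284 steps of its class show a median move of -2.9 kcal/mol; the middle eight tenths reach from -3.3 kcal/mol to -2.6 kcal/mol: this step lies inside that span. For a next step of this class computed alike, add the class's median to its barrier at M06-2X/def2-TZVP and allow 0.4 kcal/mol either way for the barrier at ωB97M-V/def2-TZVP: for eight of ten or more of the counted steps the allowance was enough. Taken as it is, this step's barrier at M06-2X/def2-TZVP misses the one at ωB97M-V/def2-TZVP by 3.0 kcal/mol; with the median added it reads 27.9 kcal/mol and misses by 0.1 kcal/mol: within the allowance. This step belongs to the 284 steps counted.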